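We have this on the board: `Br/[CH:7]=[CH:3]/[CH:4]=[CH2:1].C[C:9](C=O)=[CH2:6]>>C[C@@:9]1(C=O)[CH2:1][CH:4]=[CH:3][C@H:7](Br)[CH2:6]1`. On C7 sits a bromine, and C1, at the other end of the four-carbon chain, is a methylene end. In the second molecule C9 carries a methyl group and a formyl group, and its partner in the double bond, C6, is a methylene end. Two bonds form, C1-C9 and C7-C6, and the product as drawn has a ring of six carbons. C1-C4, C3-C7 and C9-C6 each drop to a single bond, and C4-C3 rises to a double bond.

As drawn, from left to right, this step is a Diels-Alder reaction.

At the saddle point the reacting atoms form a ring of six atoms, and this saddle point is the endo one, with the formyl group as reference. It and the minima on both sides are optimised at B3LYP-D3(BJ)/def2-SVP, and every other level on our board is a single point on those structures. How high is the barrier at each level? And what reaction energy comes with each?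

Unless something else is named, barriers are counted from the separated molecules and given in electronic energy, in the gas phase, at B3LYP-D3(BJ)/def2-SVP. We start with the geometry's own level, where the calculation gives a 13.6 kcal/mol barrier at B3LYP-D3(BJ)/def2-SVP in the gas phase, in electronic energy, above the separated molecules. Next on the board we write a 24.1 kcal/mol barrier at B3LYP/6-31G(d)//B3LYP-D3(BJ)/def2-SVP in the gas phase, in electronic energy, above the separated molecules. Beside it goes a 24.5 kcal/mol barrier at B3LYP/def2-SVP//B3LYP-D3(BJ)/def2-SVP in the gas phase, in electronic energy, above the separated molecules. The next name brings a 16.2 kcal/mol barrier at M06-2X/6-31G(d)//B3LYP-D3(BJ)/def2-SVP in the gas phase, in electronic energy, above the separated molecules. With its other basis set we have a 19.8 kcal/mol barrier at M06-2X/def2-TZVP//B3LYP-D3(BJ)/def2-SVP in the gas phase, in electronic energy, above the separated molecules. The last entry is a 21.6 kcal/mol barrier at ωB97X-D/def2-TZVP//B3LYP-D3(BJ)/def2-SVP in the gas phase, in electronic energy, above the separated molecules.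

Now the product side, in its own column. The geometry's own level has a reaction energy of -43.7 kcal/mol at B3LYP-D3(BJ)/def2-SVP in the gas phase, in electronic energy, between the separate, relaxed molecules of the two sides. Below it we note a reaction energy of -33.1 kcal/mol at B3LYP/6-31G(d)//B3LYP-D3(BJ)/def2-SVP in the gas phase, in electronic energy, between the separate, relaxed molecules of the two sides. The next line carries a reaction energy of -33.1 kcal/mol at B3LYP/def2-SVP//B3LYP-D3(BJ)/def2-SVP in the gas phase, in electronic energy, between the separate, relaxed molecules of the two sides. Then comes a reaction energy of -49.0 kcal/mol at M06-2X/6-31G(d)//B3LYP-D3(BJ)/def2-SVP in the gas phase, in electronic energy, between the separate, relaxed molecules of the two sides. After that we write a reaction energy of -42.5 kcal/mol at M06-2X/def2-TZVP//B3LYP-D3(BJ)/def2-SVP in the gas phase, in electronic energy, between the separate, relaxed molecules of the two sides. The column closes with a reaction energy of -42.9 kcal/mol at ωB97X-D/def2-TZVP//B3LYP-D3(BJ)/def2-SVP in the gas phase, in electronic energy, between the separate, relaxed molecules of the two sides.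

How far does each barrier stand from the geometry's own level? We go down the board in the same order. For the first single point, from B3LYP-D3(BJ)/def2-SVP to B3LYP/6-31G(d)//B3LYP-D3(BJ)/def2-SVP the barrier, counted from the separated molecules, rises by 10.5 kcal/mol; both barriers are in electronic energy in the gas phase. For the second, from B3LYP-D3(BJ)/def2-SVP to B3LYP/def2-SVP//B3LYP-D3(BJ)/def2-SVP the barrier, counted from the separated molecules, rises by 10.9 kcal/mol; both barriers are in electronic energy in the gas phase. For the third, from B3LYP-D3(BJ)/def2-SVP to M06-2X/6-31G(d)//B3LYP-D3(BJ)/def2-SVP the barrier, counted from the separated molecules, rises by 2.6 kcal/mol; both barriers are in electronic energy in the gas phase. For the fourth, from B3LYP-D3(BJ)/def2-SVP to M06-2X/def2-TZVP//B3LYP-D3(BJ)/def2-SVP the barrier, counted from the separated molecules, rises by 6.2 kcal/mol; both barriers are in electronic energy in the gas phase. And for the last entry, from B3LYP-D3(BJ)/def2-SVP to ωB97X-D/def2-TZVP//B3LYP-D3(BJ)/def2-SVP the barrier, counted from the separated molecules, rises by 8.0 kcal/mol; both barriers are in electronic energy in the gas phase.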